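What does this step do to its bonds, and what barrier does it have?

Begin with the groups on the reacting atoms in the drawing: `COC(=O)[CH2:1][C:7](C)(C)[N+:2](C)(C)[O-:9]>>COC(=O)[CH:1]=[C:7](C)C.C[N:2](C)[OH:9]`. The step drawn here, read from left to right, is a Cope elimination.

The reactant is one molecule, a methyl ester with an amine oxide group on its carbon chain. C1 is a methylene carbon: it bears H1 and one further hydrogen, and it stands between the ester carbonyl carbon and C7. C7 carries no hydrogen; besides C1, it bears two methyl groups and N2. N2 has a formal positive charge and bears two methyl groups and O9. O9 is bonded to N2 alone and has the formal negative charge.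

O9 takes H1 from C1, so H1-O9 forms and H1-C1 breaks. C7-N2 breaks in the same step, and C1-C7 rises to a double bond. Two neutral molecules result: an unsaturated ester, in which C1 now bears the ester group and one hydrogen, and a hydroxylamine, in which N2 has lost its bond to C7 and O9 now bears the former H1.

Electronic energies in the gas phase, barriers from the reactant at its lowest located minimum; both levels on geometries from B3LYP-D3(BJ)/def2-SVP. The barrier of this step: 8.4 kcal/mol at B3LYP/def2-SVP; 10.1 kcal/mol at B3LYP-D3(BJ)/def2-SVP; the move, +1.7 kcal/mol. Computed alike, 81 steps of its class show a median move of +0.7 kcal/mol; eight of ten are found in the span from -0.2 kcal/mol to +1.6 kcal/mol: this step lies over the upper end of that span. The allowance is larger than the size of the class's median move, +0.7 kcal/mol, and carries more weight; for a next step computed alike, put the B3LYP-D3(BJ)/def2-SVP barrier at the B3LYP/def2-SVP barrier plus the class's median, allowance 0.9 kcal/mol: for eight of ten or more of the counted steps the allowance was enough. Left as they are, this step's two barriers are 1.7 kcal/mol apart; counting the median in, the sum is 9.1 kcal/mol, the distance 1.0 kcal/mol: outside the allowance. This step does not belong to the 81 steps counted.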